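Start with what sits on the reacting atoms. The first molecule is bromoketene, `O=C=CBr`, labelled `O=[C:4]=[CH:1]Br`. Its C1 carries a bromine and one hydrogen and is double-bonded to C4. C4 has no hydrogen or carbon substituent of its own: beyond C1, its one other partner is an unlabelled oxygen, joined by a double bond. The second molecule is an aromatic aldehyde, `O=Cc1cc(F)cc(F)c1`, labelled `Fc1cc(F)cc([CH:5]=[O:9])c1`. Its C5 carries one hydrogen, is double-bonded to O9 and is attached directly to a benzene ring. That ring has two fluorines, both meta to the carbon that bears C5, and the two ring carbons next to that carbon each carry a hydrogen.

The whole change is drawn as `O=[C:4]=[CH:1]Br.Fc1cc(F)cc([CH:5]=[O:9])c1>>O=[C:4]1[C@@H:1](Br)[C@@H:5](c2cc(F)cc(F)c2)[O:9]1`. C1-C5 forms, joining the bromine-bearing carbon to the aldehyde carbon, and C4-O9 forms, joining the central ketene carbon to the aldehyde oxygen. In the same step C1-C4 drops to a single bond and C5-O9 drops to a single bond.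

The product, `O=C1O[C@H](c2cc(F)cc(F)c2)[C@@H]1Br`, labelled `O=[C:4]1[C@@H:1](Br)[C@@H:5](c2cc(F)cc(F)c2)[O:9]1`, is a lactone with a four-membered ring. Going round that ring, the atoms run C4, C1, C5, O9 and back to C4. The bromine stays on C1, along with its hydrogen. The difluorophenyl ring stays on C5, along with the former aldehyde hydrogen, and its two fluorines keep their places. The unlabelled oxygen stays on C4 as the lactone carbonyl, and O9 is now the ring oxygen, bonded to both C4 and C5. The bromine and the aryl group therefore stand on neighbouring ring carbons. C1 and C5 each carry four different groups in the product, and the structure is drawn with a defined configuration at both.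

For this reaction's class there is a card, counted over 40 reactions that we computed ourselves; as drawn, each is a [2+2] cycloaddition of a ketene with a carbonyl compound to a beta-lactone, and each has a path that joins its two ends; all of them pair a monosubstituted ketene with an aromatic aldehyde. The level is ωB97M-V/def2-TZVP//B3LYP-D3(BJ)/def2-SVP in the gas phase, the energies are electronic, and a barrier counts from the separated molecules. From 12.4 kcal/mol to 24.0 kcal/mol run the middle eight tenths of the card's barriers; the median of all is 19.0 kcal/mol. How far such an estimate carries, the members show: left out in turn and given the median of the others, they are missed by 3.7 kcal/mol on the mean; for 30% of them the estimate lies within two kcal/mol. This reaction's own estimate, made without it, is 19.0 kcal/mol. Its calculated barrier is 20.6 kcal/mol. This barrier lies inside the span in which eight of ten of the card's barriers lie. At 1.6 kcal/mol too low, the estimate's miss is smaller than the card's mean error of 3.7 kcal/mol. At the saddle point, C1-C5: between 2.45 Å and 2.60 Å in eight of ten of the card's reactions, 2.55 Å by the card's estimate, 2.43 Å in the calculation; C4-O9: between 1.62 Å and 1.78 Å in eight of ten of the card's reactions, 1.70 Å by the card's estimate, 1.72 Å in the calculation. By how far its bonds have changed, this is an early transition state.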